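The question: what barriers do the two orientations of ring formation between `C[C:7]#[N+:3][S-:8]` and `CCO[CH:2]=[C:5](C)C` have, and what goes with the difference between them?

Both paths start from the same two molecules, and both end in a five-membered ring of sulfur, nitrogen and three carbons. In the first partner, a chain runs from C7 through N3 to S8. C7 carries a methyl group, N3 is drawn with a formal positive charge and S8 with a formal negative one. In the second partner, C2 and C5 are joined by a double bond. C2 carries the ethoxy group and a hydrogen, while C5 carries two methyl groups. On both paths two bonds form, one from C7 and one from S8. C7 and N3 are drawn with a triple bond in the starting molecule and with a double bond in the ring. C2 and C5 end up joined by a single bond.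

The fork lies in which alkene carbon meets which end of the chain. On the methyl-bearing carbon at carbon path, C7-C5 and S8-C2 are the new bonds, and the product is `CCO[C@@H:2]1[S:8][N:3]=[C:7](C)[C:5]1(C)C`. Here C5 ends up bonded to C7, and C2 holds sulfur and oxygen. On the methyl-bearing carbon at sulfur path, C7-C2 and S8-C5 are the new bonds, and the product is `CCO[C@@H:2]1[C:7](C)=[N:3][S:8][C:5]1(C)C`. Here C5 ends up bonded to sulfur, and C2 holds C7 and oxygen.

Three things are open. How far have the new bonds come at each transition state? How high is each barrier above the common starting point? Where do the two transition states differ in charge?

Bond orders are Wiberg bond orders in the IAO basis and charges are IAO charges, at B3LYP-D3(BJ)/def2-SVP. The optimised structures show lengths of 2.19 Å for C7-C5 and 2.94 Å for S8-C2 at the transition state of the methyl-bearing carbon at carbon path. Beside them stand lengths of 2.17 Å for C7-C2 and 2.79 Å for S8-C5 at the transition state of the methyl-bearing carbon at sulfur path. The transition state is early in both paths.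

Now the energies. What follows is electronic energy at ωB97M-V/def2-TZVP on geometries from B3LYP-D3(BJ)/def2-SVP in the gas phase wherever nothing else is named, with each barrier counted from the separated molecules. For the two barriers, from the methyl-bearing carbon at carbon path to the methyl-bearing carbon at sulfur path the barrier in electronic energy above the separated molecules at ωB97M-V/def2-TZVP//B3LYP-D3(BJ)/def2-SVP in the gas phase goes up by 3.5 kcal/mol, from 11.2 kcal/mol to 14.7 kcal/mol. The methyl-bearing carbon at carbon path is favoured over the methyl-bearing carbon at sulfur path, of the paths computed.

What of the two products? The reaction energy in electronic energy between the separate, relaxed molecules of the two sides at ωB97M-V/def2-TZVP//B3LYP-D3(BJ)/def2-SVP in the gas phase on the methyl-bearing carbon at sulfur path, -47.2 kcal/mol, is higher than that on the methyl-bearing carbon at carbon path, -50.2 kcal/mol.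

The charges come next, beginning at the carbon that bonds on both paths. The charge on C7 at the transition state of the methyl-bearing carbon at carbon path, 0.12 e, and that at the transition state of the methyl-bearing carbon at sulfur path, 0.13 e, are about the same. The alkene carbons appear as C5 with a charge of -0.05 e at the transition state of the methyl-bearing carbon at carbon path and C2 with a charge of 0.08 e. Their counterparts are C2 with a charge of 0.00 e at the transition state of the methyl-bearing carbon at sulfur path and C5 with a charge of 0.03 e. At the other end of the chain, the charge on S8 at the transition state of the methyl-bearing carbon at carbon path, -0.11 e, is more negative than that at the transition state of the methyl-bearing carbon at sulfur path, -0.04 e.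

Does the barrier go along with the charge on S8?

In this pair the lower barrier in electronic energy above the separated molecules at ωB97M-V/def2-TZVP//B3LYP-D3(BJ)/def2-SVP in the gas phase goes with the more negative charge on S8 at the transition state.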